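Two bonds to boron have to change in the reaction as drawn, `C[B:9](C)[CH2:6]/[CH:5]=[CH:3]/c1ccc(Br)cc1>>C[B:9](C)[C@@H:3](c1ccc(Br)cc1)[CH:5]=[CH2:6]`: B9-C3 forms and B9-C6 breaks. The step drawn here, read from left to right, is a 1,3-borotropic shift of an allylboron compound. In the reactant, boron B9 carries three carbon substituents: two methyl groups, which stay on it in the product, and the methylene carbon C6. No atom in either structure bears a formal charge. C6 is joined to C5, and C5 is joined to C3 by the double bond of the reactant, so B9 stands at one end of a chain of three carbons, C6, C5 and C3. Each of C5 and C3 bears one hydrogen. C3 also bears a para-bromophenyl group, a six-membered carbon ring with the bromine on the ring carbon opposite the point of attachment; no bond of that ring appears among the changes. Across the double bond, C6 and the ring stand trans as drawn. The two carbon-carbon bonds of the chain change in the same step: C6-C5 rises to a double bond, and C5-C3 drops to a single bond. The hydrogen counts at C6, C5 and C3 stay as they were, and no bond to hydrogen appears among the changes. New in the product are the boron on C3 and the double bond between C5 and C6, with C6 as its methylene end. C3 now bears four different groups, namely boron, hydrogen, the para-bromophenyl group and the vinyl group, and it is drawn as a stereocentre of defined configuration, whereas the reactant has no stereocentre. Gas phase, electronic energies, barriers from the reactant at its lowest located minimum; the geometries come from B3LYP-D3(BJ)/def2-SVP. The barrier of this step: 16.3 kcal/mol at B3LYP-D3(BJ)/def2-SVP; 12.9 kcal/mol at ωB97M-V/def2-TZVP; the move, -3.4 kcal/mol. Over 49 steps of the class, computed alike, that change has a median of -1.6 kcal/mol; its middle eight tenths run from -2.9 kcal/mol to -0.7 kcal/mol: this step lies under the lower end of that span. For a next step of this class computed alike: add the class's median to the barrier at B3LYP-D3(BJ)/def2-SVP and allow for 1.3 kcal/mol: in eight of ten or more of these steps the sum lay that near the barrier at ωB97M-V/def2-TZVP. For this step the sum did not come within the allowance: 14.7 kcal/mol, 1.8 kcal/mol from its barrier at ωB97M-V/def2-TZVP; without the median added the miss is 3.4 kcal/mol; this step is one of the 49 steps counted.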